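`[CuH:5]<-1(<-[CH2:1]=[CH:4]1CCOC(=O)c1c(c2cnn(c2nc1C)CCCCC)N)<-[C:2]1N(C)C(C)=C(N1C)C`

Copper Cu5 holds a hydride, H5, and an alkene, C4-C1, side-on. C1 is the terminal carbon of that alkene, and C4 carries a chain that ends in an ester of a fused nitrogen ring system with an amino group, a methyl group and a pentyl chain on it. Here is the step: `[CuH:5]<-1(<-[CH2:1]=[CH:4]1CCOC(=O)c1c(c2cnn(c2nc1C)CCCCC)N)<-[C:2]1N(C)C(C)=C(N1C)C>>[Cu:5](<-[C:2]1N(C(=C(N1C)C)C)C)[C@H:4](CCOC(c1c(C)nc2c(cnn2CCCCC)c1N)=O)[CH3:1]`. The ligands on Cu5 at the start include a tetramethyl imidazolylidene carbene. Both energies and geometries are those of OrbMol v2 (a neural network potential); OrbMol v2 was fitted to ωB97M-V/def2-TZVPD, and a small network taught at that level on similar steps corrected both geometries and energies. In the end drawing the carbene is still on Cu5, C1 has become a methyl group and C4 is a stereocentre. What happens here is an insertion of an alkene into a copper-hydrogen bond that leaves copper on the inner carbon. As the drawing has it, C1-H5 forms while Cu5-H5 and Cu5-C1 break.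

The drawing leaves some questions open. Which alkene carbon takes H5? The drawing fixed the direction of addition, the calculation did not find it, and the direction with Cu5 on C1 is not covered here. Does the ester or the amino group compete for the hydride? Whether the hydride would take another group of the molecule first was not examined. Which spin state applies? The complex was treated as a singlet at all three points.

Start the geometry with the hydride. Cu5-H5 is 1.56 Å in the first minimum and 1.60 Å at the transition state. At the saddle point C1-H5 is 1.60 Å, in the second minimum 1.09 Å. At the saddle point Cu5-C1 measures 2.00 Å; it is 2.01 Å in the first minimum and 3.00 Å in the second minimum. The alkene and the metal tell the rest. C4-C1 runs from 1.39 Å in the first minimum to 1.45 Å in the transition structure and to 1.53 Å in the second minimum. In the second minimum Cu5-C4 measures 1.96 Å, and Cu5-C2 is 1.92 Å in the transition structure and 1.94 Å in the second minimum.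

Now the energies. The measure is gas-phase electronic energy, from the starting minimum. The step has a barrier that comes to 12.5 kcal/mol. One starting conformer underlies the barrier. The second minimum sits 19.3 kcal/mol below the first, with a return barrier of 31.8 kcal/mol. Keep in mind that zero-point energy is left out of the electronic energies, and a hydrogen moves in this step. Just this one step of the cycle was computed.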